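`O[C@@H:9]([C:1]#[N:4])[CH2:8][CH3:2]`

What do the two drawn reactants share, and what sets them apart? Both carry a cyano group, C1 and N4, on the stereocentre C9, and both carry an ethyl group on C9, made of C8 and the terminal C2 with its hydrogen H2. The hydroxy member is `[CH3:2][CH2:8][C@@H:9](O)[C:1]#[N:4]`, the methyl member is `[CH3:2][CH2:8][C@@H:9](C)[C:1]#[N:4]`. The one group that varies sits directly on C9, an atom that gives up a bond.

Which bonds change? The labelled reaction of the hydroxy member is `O[C@@H:9]([C:1]#[N:4])[CH2:8][CH3:2]>>[CH2:2]=[CH2:8].O[CH:9]=[C:1]=[NH:4]`. N4-H2 forms, while C2-H2 breaks and C8-C9 breaks. The reacting atoms form a ring of six atoms at the transition state. The products are `C=C` and a cumulated imine, `N=C=CO` for the hydroxy member and `CC=C=N` for the methyl member.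

What would one expect from the structures alone? The forecaster reasoned that C9 turns toward a planar centre and that a group feeding electron density into the developing double bond should stabilise the transition state. It reasoned that the lone pairs on oxygen would do this better than a methyl group could. The forecaster argued that an oxygen lone pair could also loosen the bond from C9 to the departing ethylene unit. The forecaster thought that the hydroxy product would be the better stabilised one and that part of this would be felt at the transition state. Against this, the forecaster judged that the hydroxy group beside the cyano group would stabilise the reactant somewhat. It expected the hydroxy member to have the lower barrier by a moderate margin.

How are the energies counted? In this text, what follows is electronic energy at ωB97X-D3/def2-TZVP in the gas phase wherever nothing else is named, with each barrier counted from the reactant as the data set optimised it. The energies at ωB97X-D3/def2-TZVP are those of the data set of Grambow, Pattanaik and Green; the set checked for each saddle point that the motion of the imaginary mode fits the bonds that change and reports no path followed down from any of them; bond orders, charges and any energy named at B3LYP-D3(BJ)/def2-SVP are ours, on the data set's geometries.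

Which member has which barrier? The blind forecast that the hydroxy member would have the lower barrier does not hold: the barrier in electronic energy at ωB97X-D3/def2-TZVP in the gas phase (above the reactant as the data set optimised it) for the hydroxy member, 75.1 kcal/mol, is higher than that for the methyl member, 74.0 kcal/mol. Between the two, the barrier in electronic energy at ωB97X-D3/def2-TZVP in the gas phase (above the reactant as the data set optimised it) of the hydroxy member lies 1.1 kcal/mol above that of the methyl member. As to the size of the gap, the blind forecast of 2.0 kcal/mol for the gap by which the hydroxy member would lie below the other, both barriers taken in electronic energy at ωB97X-D3/def2-TZVP in the gas phase (above the reactant as the data set optimised it), came out 3.1 kcal/mol too large.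

What do the two transition states show? For the quantities that follow, the bond orders are of Wiberg's kind, in the IAO basis and the charges are IAO charges, at B3LYP-D3(BJ)/def2-SVP on the data set's geometries. The varied group stands on C9. The bond to ask about next is C8-C9, set beside C2-H2. C8-C9 and C2-H2 are about equally far along at the transition state of the hydroxy member, and at the transition state of the methyl member, C8-C9 and C2-H2 are about equally far along. Across the pair, the two members are about the same in the share of its change in bond order that N4-H2 has made, the share of its change in bond order that C2-H2 has made, the share of its change in bond order that C8-C9 has made, the charge on H2 and the charge on C2, all at the transition state. On the position of the saddle point, the transition state is late in both members.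

Where do the charges differ? On the substituted carbon, the charge on C9 at the transition state of the methyl member, -0.21 e, is more negative than that at the transition state of the hydroxy member, 0.00 e. On the nitrogen that takes up H2, the charge on N4 at the transition state of the methyl member, -0.32 e, is more negative than that at the transition state of the hydroxy member, -0.29 e.

And the product side? The reaction energy in electronic energy at ωB97X-D3/def2-TZVP in the gas phase (between the two sides as the data set optimised them) for the hydroxy member, 55.4 kcal/mol, is higher than that for the methyl member, 50.7 kcal/mol. At this level, and relative to each member's own reactant, the forecast that the hydroxy product would be the better stabilised one does not hold.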